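`O=S(=O)(c1ccccc1)[N:8]=[N+:9]=[N-:7].FC(F)(F)[C:6]#[CH:2]`

A phenylsulfonyl group sits on N8 of the azide `O=S(=O)(c1ccccc1)[N:8]=[N+:9]=[N-:7]`, and a trifluoromethyl group sits on C6 of the alkyne `FC(F)(F)[C:6]#[CH:2]`, whose other carbon, C2, bears one hydrogen; the product as drawn is `O=S(=O)(c1ccccc1)[n:8]1[n:9][n:7][c:6](C(F)(F)F)[cH:2]1`. The step drawn here, read from left to right, is a 1,3-dipolar cycloaddition of an azide to an alkyne. In the azide, N8 is bonded to the sulfur atom and to N9, the central nitrogen of the chain, which bears a formal positive charge. N7, at the open end of the chain, bears a formal negative charge and has N9 as its one neighbour. The sulfur atom also carries two oxygen atoms and the phenyl ring. Two bonds form in the step: N8-C2 joins the sulfonyl-bearing nitrogen to the hydrogen-bearing alkyne carbon, and N7-C6 joins the open end of the azide to the carbon with the trifluoromethyl group. C2-C6 is a triple bond in the alkyne and a double bond in the product. The product contains a five-membered triazole ring made up of N8, N9, N7, C6 and C2, and it carries no formal charges as drawn. In this ring, N8 has three neighbours: the sulfur atom, N9 and C2. C2 stands between N8 and C6, so one ring atom separates the two atoms that bear the phenylsulfonyl and trifluoromethyl groups. A solvent model enters by single points alone, on the geometries optimised in the gas phase; all barriers rest on electronic energies from B3LYP-D3(BJ)/def2-SVP; the zero of every barrier is the separated molecules. This step's barrier stands at 14.1 kcal/mol in a conductor-like polarizable continuum model of acetonitrile and at 12.4 kcal/mol in the SMD (solvation model based on density) continuum model of acetonitrile: the change of model shifts the barrier by -1.7 kcal/mol. Looking at all 465 counted steps of this class, eight of ten shifts lie from -1.3 kcal/mol to -0.8 kcal/mol, around a median of -1.1 kcal/mol; this step is one of the counted; it lies below that span. For a further step that belongs to this class, its barrier in the conductor-like model of acetonitrile less 1.1 kcal/mol stands for the one in the SMD model of acetonitrile; the margin on that is 0.3 kcal/mol, the farthest that the span runs from its median; the margin takes up the spread of the shift: how near a continuum model comes to a real solvent is another matter. Carried out on this step, the rule gives 14.1 kcal/mol less 1.1 kcal/mol, that is 13.0 kcal/mol; the calculation in the SMD model of acetonitrile gives 12.4 kcal/mol; the two lie 0.6 kcal/mol apart, outside the margin; with nothing taken off the gap would be 1.7 kcal/mol.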